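Look at what sits at the reacting atoms in the drawing: `CCC[N+:8]([B-:1](F)(F)[CH2:4][CH:2]=[CH2:5])=[CH2:7]>>CCC[N:8]([B:1](F)F)[CH2:7][CH2:5][CH:2]=[CH2:4]`. Two fluorines and an allyl group are on boron B1, a propyl group is on nitrogen N8, and C7 is a bare methylene end. The step drawn here, read from left to right, is a transfer of the allyl group from boron to the imine carbon within the adduct of an allylborane with an imine, over a ring of six, giving an aminoborane.

What is the molecule on the left? It is one neutral species that carries two formal charges, minus on B1 and plus on N8. C7 is double-bonded to N8. The allyl group is tied to B1 through its methylene carbon C4, and its double bond lies between C2 and C5.

And the molecule on the right? It is again one species, now with no formal charge on any atom. It is an aminoborane whose nitrogen N8 carries a butenyl chain, running through C7, C5 and C2 to the terminal carbon C4. B1 has four bonds on the left and three on the right.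

Which bonds are new, and which are gone? C5-C7 is the new bond, joining the methylene end of the imine to the terminal alkene carbon of the allyl group. C4-B1 breaks, and B1 is left with no carbon on it. N8-C7 drops to a single bond, C5-C2 drops to a single bond, and C2-C4 rises to a double bond.

The level is B3LYP-D3(BJ)/def2-SVP in the gas phase, for geometries and harmonic frequencies too; for both reaction energies the reactant side's energy is taken off the product side's: a difference between the reactant and the product, each at its lowest located minimum; the class is one in which one molecule becomes another. The electronic reaction energy of this step, -22.4 kcal/mol, becomes -20.8 kcal/mol with zero-point energy: the correction amounts to +1.6 kcal/mol. Zero-point energy is what vibrations hold even at absolute zero, and the correction is its change from the reactant side to the product side; no molecule is gained or lost here, so the correction reflects stiffer or softer vibrations, not more or fewer of them. Leaving the class aside and counting all 17,607 computed steps in which one molecule becomes another, none larger than 26 non-hydrogen atoms, the corrections have their median at 0.0 kcal/mol; -0.9 kcal/mol to +1.9 kcal/mol holds four in five; where no class is known, the rule by the count of molecules adds nothing to the electronic reaction energy; keep a margin of 1.9 kcal/mol. Within the class, over 192 counted steps, the correction has its median at +1.8 kcal/mol; +1.5 kcal/mol to +2.1 kcal/mol holds four of five; this step lies inside that range. On a further step of the class the estimate of the reaction energy with zero-point energy is its electronic reaction energy plus 1.8 kcal/mol, with a margin of 0.3 kcal/mol, and at least four in five of the counted corrections lie that near the median; such a margin covers the correction alone and says nothing of how accurate either reaction energy is. On this step the rule by the count of molecules adds nothing: -22.4 kcal/mol against -20.8 kcal/mol computed, 1.6 kcal/mol apart, inside the count's margin of 1.9 kcal/mol. With the class known, -22.4 kcal/mol plus 1.8 kcal/mol comes to -20.6 kcal/mol, which leaves 0.2 kcal/mol to the computed -20.8 kcal/mol, inside the class's margin of 0.3 kcal/mol; of the two the class's rule lands nearer.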